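`[CH2:6]=[NH+:7][CH2-:5].CC(=O)O[CH:9]=[CH2:8]>>CC(=O)O[C@H:9]1[CH2:5][NH:7][CH2:6][CH2:8]1`

`[CH2:6]=[NH+:7][CH2-:5].CC(C)(C)[CH:9]=[CH2:8]>>CC(C)(C)[C@H:9]1[CH2:5][NH:7][CH2:6][CH2:8]1`

The two reactions shown share their class: either one, taken from left to right as drawn, is a 1,3-dipolar cycloaddition of an azomethine ylide to an alkene.

The one change between the two structures is the group on C9: the acetoxy member has an acetoxy group there, bound through its oxygen, and the tert-butyl member has a tert-butyl group, bound through its central carbon. On the left-hand side of each reaction stand two molecules: the azomethine ylide, with the double bond C6-N7, a formal plus charge on N7 and a formal minus charge on C5, and an alkene with the double bond C8-C9. On the right-hand side stands one uncharged molecule, with a five-membered ring of C5, N7, C6, C8 and C9. In both reactions the new bonds are C6-C8 and C5-C9, C6-N7 drops to a single bond, and C8-C9 drops to a single bond. The changed group sits directly on C9, an atom whose bonds change: an alkene carbon on the left-hand side, a ring carbon on the right-hand side.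

The same structures, optimised at B3LYP-D3(BJ)/def2-SVP, are used for both kinds of energy, and the harmonic frequencies come from that level; either member's reaction energy is a difference between the separate, relaxed molecules of the two sides: right-hand side less left-hand side; reaction energies are ranked with their signs, the more negative being the lower, and not ranked at 1.0 kcal/mol or less apart; the reaction energies compared come from the single level B3LYP-D3(BJ)/def2-SVP, for the gas phase; each free energy is that of ideal gases at 1 atm and 298.15 K; both reactions join two molecules into one; the entropy lost with the free motion of two molecules enters only the free energy, with a plus sign.

Taken in electronic energy, the reaction energy is -67.7 kcal/mol in the acetoxy member's case and -65.5 kcal/mol in the tert-butyl member's: the acetoxy member is lower in reaction energy by 2.2 kcal/mol.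

In free energy the acetoxy member shows a reaction energy of -49.3 kcal/mol, the tert-butyl member one of -46.5 kcal/mol: a difference of 2.8 kcal/mol, and the acetoxy member lies lower.

Run the tert-butyl member's reaction forwards and the acetoxy member's backwards, on paper: the energy of that exchange is the tert-butyl member's reaction energy less the acetoxy member's.

The step from electronic energy to free energy changes the reaction energy of the acetoxy member by +18.4 kcal/mol and that of the tert-butyl member by +19.0 kcal/mol; the difference reads +2.2 kcal/mol in electronic energy and +2.8 kcal/mol in free energy and so changes by 0.6 kcal/mol.

In this class, where 381 pairs of 354 reactions are counted, by size, reaction energies shift by 18.6 kcal/mol in the median and differences change by 0.5 kcal/mol; eight in ten differences change by no more than 1.0 kcal/mol; ranking is possible in electronic energy for 298 pairs: in free energy the ranking comes out the same in 278, opposite in none, too close to call in 20; that count includes this pair.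

Given a further pair from this class, the difference in electronic energy is kept as the estimate in free energy, with 1.0 kcal/mol either way covering eight cases out of ten; the lower member stays the lower in 278 of 298 pairs that can be ranked; the 0.5 kcal/mol of a difference compares with 18.6 kcal/mol for a reaction energy on its own: at least double; the counts compare one setting with the other and give no verdict on the harmonic treatment.

This pair's own difference changes by 0.6 kcal/mol between the two settings, within the rule's 1.0 kcal/mol; in electronic energy as in free energy, the lower reaction energy belongs to the acetoxy member.

How often such an estimate holds was counted on some computed cases of the class; for further cases it may hold less often.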